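`[BH3-:4][NH3+:9].C[C:3](C)=[N:7]c1ccc(Br)cc1>>[BH2:4][NH2:9].C[CH:3](C)[NH:7]c1ccc(Br)cc1`

`[BH3-:4][NH3+:9].C[C:3](C)=[N:7]c1c(F)c(F)c(F)c(F)c1F>>[BH2:4][NH2:9].C[CH:3](C)[NH:7]c1c(F)c(F)c(F)c(F)c1F`

As drawn, from left to right, either reaction is a transfer of two hydrogens from an amine borane to an imine.

What stays the same in the 4-bromophenyl member and the pentafluorophenyl member is the hydrogen source and the reacting end of the imine. The amine borane is a single B4-N9 unit with three hydrogens on boron and three on nitrogen, carrying a formal minus charge on B4 and a formal plus charge on N9. In the imine, C3 carries two methyl groups and a double bond to N7, and N7 carries an aryl ring.

Both members make and break the same bonds. H9-N9 breaks and H9-N7 forms, so H9 moves from nitrogen to nitrogen. B4-H4 breaks and H4-C3 forms, so H4 moves from boron to carbon. C3-N7 drops to a single bond.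

The one thing changed is the aryl ring on N7. The 4-bromophenyl member has one bromine on the ring carbon opposite the carbon bonded to N7. The pentafluorophenyl member has a fluorine on each of the five ring carbons that are free of N7. The group is bonded directly to N7, an atom that takes on a new bond, and no bond of the ring itself is made or broken.

One product is the same for both members: a neutral molecule with two hydrogens on B4 and two on N9. The other is a secondary amine, in which N7 holds the former H9, the aryl ring and C3, and C3 holds the former H4 and the two methyl groups.

The geometries come from B3LYP-D3(BJ)/def2-SVP for both kinds of energy, the harmonic frequencies from the same level; the two barriers have the same kind of zero: the separated molecules; no lower barrier is named where the two lie within 1.0 kcal/mol; the level B3LYP-D3(BJ)/def2-SVP and the gas phase apply to every barrier here; for the free energies every molecule counts as an ideal gas at 1 atm and 298.15 K; the free energy, unlike the electronic energy, counts that two separate molecules give up free motion to reach one saddle point.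

In electronic energy the calculation gives 5.3 kcal/mol for the 4-bromophenyl member and 2.4 kcal/mol for the pentafluorophenyl member, a gap of 2.9 kcal/mol with the pentafluorophenyl member as the lower.

The 4-bromophenyl member's barrier stands at 16.5 kcal/mol and the pentafluorophenyl member's at 13.9 kcal/mol in free energy: the pentafluorophenyl member has the lower barrier, by 2.6 kcal/mol.

From electronic energy to free energy the 4-bromophenyl member's barrier moves by +11.2 kcal/mol and the pentafluorophenyl member's by +11.5 kcal/mol; with its sign, as the pentafluorophenyl member's barrier less the 4-bromophenyl member's, the gap reads -2.9 kcal/mol and then -2.6 kcal/mol: a move of 0.3 kcal/mol.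

Across 77 counted pairs of 79 reactions in this class, the median size of a barrier's move is 10.5 kcal/mol, that of a gap's move 0.6 kcal/mol; 1.1 kcal/mol or less is the move of eight gaps in ten; counted over the 45 pairs whose gap is called in electronic energy: the same order in free energy in 33, the other order in none, too close to call in 12; this pair is among those counted.

With a further pair of the class in view, the gap in electronic energy carries over to free energy as it is, within 1.1 kcal/mol in eight cases of ten; a barrier by itself moves by 10.5 kcal/mol in the median, at least twice as far as a gap (0.6 kcal/mol); these numbers leave aside how near the harmonic treatment comes to the truth.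

Here the gap moves by 0.3 kcal/mol, which is within the allowance of 1.1 kcal/mol; the order of the two holds, with the pentafluorophenyl member the lower in electronic energy as in free energy.

How often such an estimate holds was counted on some computed cases of the class; for further cases it may hold less often.

The electronic barriers are better taken from ωB97M-V/def2-TZVP, which on the same geometries gives 12.4 kcal/mol for the 4-bromophenyl member and 11.2 kcal/mol for the pentafluorophenyl member. In free energy, by the same corrections as above, they become 23.6 kcal/mol for the 4-bromophenyl member and 22.7 kcal/mol for the pentafluorophenyl member, so there the two barriers are too close to rank.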